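`CC(=O)[C:3]#[N+:4][O-:2].C[C:9](C(F)(F)F)=[O:7]`

Two bonds have to be made, C3-O7 and O2-C9, in the reaction drawn as `CC(=O)[C:3]#[N+:4][O-:2].C[C:9](C(F)(F)F)=[O:7]>>CC(=O)[C:3]1=[N:4][O:2][C@@:9](C)(C(F)(F)F)[O:7]1`. As drawn, from left to right, this step is a 1,3-dipolar cycloaddition of a nitrile oxide to a carbonyl group. The molecule at the left of the drawing is acetyl nitrile oxide: an acetyl group sits on C3, C3 is triple-bonded to N4, and N4 is bonded to O2, with a formal plus charge on N4 and a formal minus charge on O2. Its partner is a ketone, in which C9 carries a methyl group and a trifluoromethyl group and is double-bonded to O7. The right side of the drawing holds a single molecule, a ring of five atoms that runs C3, N4, O2, C9, O7 and back to C3, with the acetyl group as the one substituent on C3. C3-O7 and O2-C9 are the new bonds of that ring. Nothing breaks away from anything else in the drawing. C3-N4 is a double bond in the ring, and O7-C9 drops to a single bond. N4 and O2 carry no formal charge in the product. C9 bears four different groups there, namely methyl, trifluoromethyl, O2 and O7, and the drawing gives it one definite configuration. By reaction energy is meant the difference between the separate, relaxed molecules of the two sides; only the level of the energy changes: the geometries are those of B3LYP-D3(BJ)/def2-SVP; the energies are electronic, in the gas phase. At B3LYP/def2-SVP this step's reaction energy is -29.6 kcal/mol; at B3LYP-D3(BJ)/def2-SVP it is -35.0 kcal/mol; the shift is -5.4 kcal/mol. In this class, with 73 steps counted, the median shift is -5.1 kcal/mol, with eight of ten between -5.7 kcal/mol and -4.2 kcal/mol; among those counted, this step lies inside that span. With a further step of this class in hand, the estimate of the reaction energy at B3LYP-D3(BJ)/def2-SVP is the value at B3LYP/def2-SVP less 5.1 kcal/mol, give or take 0.9 kcal/mol (how far the span above reaches from its median); that margin is on the change of level alone. For this step the rule yields -29.6 kcal/mol less 5.1 kcal/mol, that is -34.7 kcal/mol, where B3LYP-D3(BJ)/def2-SVP gives -35.0 kcal/mol, 0.3 kcal/mol away, inside the margin. This step's reaction energy is better taken from ωB97M-V/def2-TZVP, which on the same geometries gives -42.9 kcal/mol.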